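Here on the board, friends, is the step as drawn: `C[CH:2]=[N+:4]=[N-:8].CCC[C:6]1=[CH:1]CCC1>>CCC[C@@:6]12CCC[C@@H:1]1[N:8]=[N:4][C@H:2]2C`.

The forecaster thought at once that the two new bonds would form in a single transition state. As drawn, from left to right, this step is a 1,3-dipolar cycloaddition of a diazo compound to an alkene. Partner A is `C[CH:2]=[N+:4]=[N-:8]`, which bears C2, N4 and N8, and partner B is `CCC[C:6]1=[CH:1]CCC1`, which bears C1 and C6.

Let us read the drawing slowly before we go on. In partner A, C2 carries a methyl group and a hydrogen and is joined to N4, and N4 is joined to the terminal N8. In partner B, C6 and C1 are the two ends of the ring double bond, C6 carries the propyl chain, C1 carries a hydrogen, and the ring has five atoms. Two bonds form, C2-C6 and N8-C1. C2-N4 drops to a single bond, and so does C6-C1. The product keeps the carbon ring and gains a second five-membered ring of C1, N8, N4, C2 and C6, and C6 ends up with four carbon neighbours.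

Now back to the forecaster's reasoning. The forecaster reasoned that the cost of distorting the two partners would set the barrier, and that the pairing of the frontier orbitals would set it too. It argued that C2 with its methyl group would bond to the more substituted alkene carbon in the more demanding pairing. It reasoned that N8 would prefer C6 on electronic grounds and would go to C1 all the same. The barrier should therefore stand somewhat above that of a plain diazo compound with a simple alkene. The forecaster thought that the substitution at C6 would stretch C2-C6. Both forming bonds should then come out similar in length, with C2-C6 slightly shorter. The forecaster judged that this strongly exothermic step would still have a central transition state since partner A would already have to bend and both alkene carbons would have to pyramidalize.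

With that on the board, we turn to the calculation, and we begin by agreeing on terms: unless something else is named, barriers are counted from the complex of the two partners and given in electronic energy, in the gas phase, at ωB97M-V/def2-TZVP//B3LYP-D3(BJ)/def2-SVP.

Where do the frontier orbitals lie? Partner A has the HOMO of partner A at -5.7 eV at B3LYP-D3(BJ)/def2-SVP and the LUMO of partner A at -1.2 eV at B3LYP-D3(BJ)/def2-SVP. Partner B has the HOMO of partner B at -6.3 eV at B3LYP-D3(BJ)/def2-SVP and the LUMO of partner B at 0.6 eV at B3LYP-D3(BJ)/def2-SVP. These orbitals can pair across the two partners in two ways. The gap from the HOMO of partner B to the LUMO of partner A at B3LYP-D3(BJ)/def2-SVP, 5.0 eV, is smaller than the gap from the HOMO of partner A to the LUMO of partner B at B3LYP-D3(BJ)/def2-SVP, 6.4 eV.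

Next comes the price of bending the partners, and what they give back once they meet. The 19.5 kcal/mol of electronic energy to distort partner A, the 9.5 kcal/mol of electronic energy to distort partner B and the electronic interaction energy of -15.8 kcal/mol between them add up to the barrier of 13.2 kcal/mol in electronic energy above the separated molecules at B3LYP-D3(BJ)/def2-SVP in the gas phase. The height we agreed on at the start is a barrier of 20.0 kcal/mol above the complex of the two partners, in electronic energy at ωB97M-V/def2-TZVP//B3LYP-D3(BJ)/def2-SVP in the gas phase. The blind forecast of 21.5 kcal/mol for the barrier in electronic energy above the complex of the two partners at ωB97M-V/def2-TZVP//B3LYP-D3(BJ)/def2-SVP in the gas phase was 1.5 kcal/mol too high, which counts as a hit. The path as a whole comes with a -36.4 kcal/mol reaction energy between the minima at the two ends of the path, in electronic energy at ωB97M-V/def2-TZVP//B3LYP-D3(BJ)/def2-SVP in the gas phase.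

Let us look at the saddle point itself, one forming bond at a time. The optimised structure has a C2-C6 distance of 2.30 Å at the transition state. The forecast of 2.32 Å for C2-C6 was 0.02 Å too long, which counts as a hit. The second forming bond shows an N8-C1 distance of 2.25 Å. The forecast of 2.42 Å for N8-C1 was 0.17 Å too long. Once the new ring has closed, the path ends with a C2-C6 distance of 1.56 Å at the product end of the path and an N8-C1 distance of 1.48 Å.

One question remains on the board, and it needs one more agreement on terms: by bond order is meant the Wiberg bond order in the IAO basis, by charge the IAO charge, at B3LYP-D3(BJ)/def2-SVP. The saddle point carries a C2-C6 bond order of 0.33 at the transition state and an N8-C1 bond order of 0.30. The bonds already present among the reacting atoms show a C2-N4 bond order of 1.27, a C6-C1 bond order of 1.52 and an N4-N8 bond order of 2.26. C2-C6 has made 34% of its change in bond order, and N8-C1 has made 31% of its change in bond order. C2-C6 and N8-C1 are about equally far along at the transition state. The two forming bonds have made 32% of their change in bond order on average at the transition state. Along the path the bonds change in one stage. The blind forecast that the transition state would be central does not hold: the saddle point is early.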